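The bonds to make and break come straight off this drawing: `CC(=O)OC[N+:6]([BH3-:7])=[CH2:4]>>CC(=O)OC[N:6]([BH2:7])[CH3:4]`. H7-C4 forms. B7-H7 breaks. So H7 leaves boron and ends up on carbon. I check the rest of the drawing, atom by atom. On the left, N6 carries a plus charge and B7 a minus charge. C4 is a methylene end, double-bonded to N6. On the right, both formal charges are gone. C4 is now a methyl group, and C4-N6 drops to a single bond. B7 keeps its two remaining hydrogens, and N6 holds B7 on both sides of the arrow. The ester arm on N6 stays as drawn.

The step drawn here, read from left to right, is a hydride shift from boron to carbon in the Lewis adduct of a borane and an imine. The step starts from the Lewis adduct of the borane and the imine, and the B-N bond stays; the saddle point and the path are computed here for that adduct alone, in the gas phase.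

The drawing alone gives me no energies, so I write down what is open. How high is the saddle point? From which starting point do I count it? What does the count look like from the minimum at the reactant end of the path? Does the number move when the level moves? Where does the step end? I take these one at a time and commit to each before going on.

An energy comes in now, and I fix its terms. What follows is electronic energy at ωB97M-V/def2-TZVP on geometries from B3LYP-D3(BJ)/def2-SVP in the gas phase, with each barrier counted from the reactant at its lowest located minimum, wherever nothing else is named. The climb to the saddle point comes out as a 26.1 kcal/mol barrier above the reactant at its lowest located minimum, in electronic energy at ωB97M-V/def2-TZVP//B3LYP-D3(BJ)/def2-SVP in the gas phase.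

Now the starting point. The minimum at the reactant end of the path is a zero of its own, and I count from it next. From there the calculation has a 26.1 kcal/mol barrier above the minimum at the reactant end of the path, in electronic energy at ωB97M-V/def2-TZVP//B3LYP-D3(BJ)/def2-SVP in the gas phase.

Next I turn to the level. I keep the structures and change only how the energy is worked out. With the saddle point and the minima on both sides kept as optimised at B3LYP-D3(BJ)/def2-SVP, the barrier in electronic energy above the reactant at its lowest located minimum in the gas phase comes to 27.7 kcal/mol at B3LYP-D3(BJ)/def2-SVP, 27.3 kcal/mol at B3LYP-D3(BJ)/def2-TZVP, 26.4 kcal/mol at ωB97X-D/6-311+G(d,p) and 26.1 kcal/mol at ωB97M-V/def2-TZVP. I take the shifts one by one, each against the level that made the geometries. From B3LYP-D3(BJ)/def2-SVP to B3LYP-D3(BJ)/def2-TZVP//B3LYP-D3(BJ)/def2-SVP the barrier, counted from the reactant at its lowest located minimum, moves by 0.4 kcal/mol: the two values count as about the same; both barriers are in electronic energy in the gas phase. Then the second one. From B3LYP-D3(BJ)/def2-SVP to ωB97X-D/6-311+G(d,p)//B3LYP-D3(BJ)/def2-SVP the barrier, counted from the reactant at its lowest located minimum, falls by 1.3 kcal/mol; both barriers are in electronic energy in the gas phase.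

That leaves the end of the path, where the former H7 sits on C4. I have two numbers for it and I give them in turn.

The path ends with a -32.9 kcal/mol reaction energy between the minima at the two ends of the path, in electronic energy at B3LYP-D3(BJ)/def2-SVP in the gas phase.

The step has a -33.1 kcal/mol reaction energy between the minima at the two ends of the path, in electronic energy at ωB97M-V/def2-TZVP//B3LYP-D3(BJ)/def2-SVP in the gas phase.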